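Notes to self, reading the drawing before anything else: `[CH:1]#[N+:6][NH-:8].C[C:5]#[C:7]C1OCCO1>>C[c:5]1[cH:1][n:6][nH:8][c:7]1C1OCCO1`. C5 carries the methyl group, and C7 carries the dioxolane ring through its acetal carbon. C1 has a single hydrogen, N8 has a single hydrogen, and N6 sits between them. The step drawn here, read from left to right, is a 1,3-dipolar cycloaddition of a nitrile imine to an alkyne. Two bonds form, C1-C5 and N8-C7, so the methyl-bearing carbon ends up on the carbon end of the dipole and the acetal-bearing carbon on its nitrogen end. The product as drawn has a new ring of five atoms.

What should this cost? The forecaster pictured a small, reactive dipole with a narrow frontier-orbital gap. The forecaster reasoned that alkynes would be less reactive partners than alkenes. It reasoned that an internal alkyne would be less electrophilic than a terminal one. From these structures one would expect a barrier somewhat above that of a terminal alkyne.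

And where should the step end? The forecaster reasoned that two pi bonds would be traded for two sigma bonds. It expected the high-energy dipole to be consumed and a five-membered heterocycle to appear directly. Both changes should make the step strongly downhill.

For everything below, unless the sentence names something else, read every energy as electronic energy at ωB97M-V/def2-TZVP on geometries from B3LYP-D3(BJ)/def2-SVP in the gas phase and every barrier as measured from the complex of the two partners. The calculation gives a barrier that comes to 15.2 kcal/mol in electronic energy above the complex of the two partners at ωB97M-V/def2-TZVP//B3LYP-D3(BJ)/def2-SVP in the gas phase. The blind forecast of 13.0 kcal/mol for the barrier in electronic energy above the complex of the two partners at ωB97M-V/def2-TZVP//B3LYP-D3(BJ)/def2-SVP in the gas phase lies 2.2 kcal/mol under the calculated value.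

Starting from that bare electronic figure, I want each kind of energy in turn, same saddle point each time. Zero-point energy is the first stop, and there the step has a barrier that comes to 15.1 kcal/mol in electronic energy with zero-point energy above the complex of the two partners at ωB97M-V/def2-TZVP//B3LYP-D3(BJ)/def2-SVP in the gas phase. Next on the list stands a barrier that comes to 14.4 kcal/mol in enthalpy above the complex of the two partners at ωB97M-V/def2-TZVP//B3LYP-D3(BJ)/def2-SVP in the gas phase.

Next comes the activation quantity that enters a rate expression, the cost of reaching the saddle point once the thermal terms are counted. The harmonic treatment leads to a barrier that comes to 16.6 kcal/mol in free energy (harmonic, 1 atm) above the complex of the two partners at ωB97M-V/def2-TZVP//B3LYP-D3(BJ)/def2-SVP in the gas phase. Changing the standard state, the step has a barrier that comes to 16.6 kcal/mol in free energy (harmonic, 1 M) above the complex of the two partners at ωB97M-V/def2-TZVP//B3LYP-D3(BJ)/def2-SVP in the gas phase. The low modes after Grimme give a barrier that comes to 16.0 kcal/mol in free energy (low modes after Grimme, 1 atm) above the complex of the two partners at ωB97M-V/def2-TZVP//B3LYP-D3(BJ)/def2-SVP in the gas phase. The same treatment at the other standard state gives a barrier that comes to 16.0 kcal/mol in free energy (low modes after Grimme, 1 M) above the complex of the two partners at ωB97M-V/def2-TZVP//B3LYP-D3(BJ)/def2-SVP in the gas phase.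

Now the level of theory, with the structures left alone. Side by side, on the geometries optimised at B3LYP-D3(BJ)/def2-SVP, the saddle point's and those of the minima on both sides, the barrier in electronic energy above the complex of the two partners in the gas phase comes to 15.4 kcal/mol at B3LYP-D3(BJ)/def2-SVP, 14.9 kcal/mol at M06-2X/6-31G(d), 16.6 kcal/mol at ωB97X-D/6-311+G(d,p), 17.1 kcal/mol at ωB97X-D/def2-SVP and 15.2 kcal/mol at ωB97M-V/def2-TZVP. I also want each one against the level that made the geometries. First, set against B3LYP-D3(BJ)/def2-SVP, M06-2X/6-31G(d)//B3LYP-D3(BJ)/def2-SVP moves the barrier, counted from the complex of the two partners, by 0.5 kcal/mol: the two values count as about the same; both barriers are in electronic energy in the gas phase. Next, set against B3LYP-D3(BJ)/def2-SVP, ωB97X-D/6-311+G(d,p)//B3LYP-D3(BJ)/def2-SVP raises the barrier, counted from the complex of the two partners, by 1.2 kcal/mol; both barriers are in electronic energy in the gas phase. Last, set against B3LYP-D3(BJ)/def2-SVP, ωB97X-D/def2-SVP//B3LYP-D3(BJ)/def2-SVP raises the barrier, counted from the complex of the two partners, by 1.7 kcal/mol; both barriers are in electronic energy in the gas phase.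

Now to where the step leads. The path closes on a -104.9 kcal/mol reaction energy in electronic energy between the minima at the two ends of the path at ωB97M-V/def2-TZVP//B3LYP-D3(BJ)/def2-SVP in the gas phase. The blind forecast of -78.0 kcal/mol for the reaction energy in electronic energy between the minima at the two ends of the path at ωB97M-V/def2-TZVP//B3LYP-D3(BJ)/def2-SVP in the gas phase lies 26.9 kcal/mol over the calculated value. The path also carries a -100.7 kcal/mol reaction energy in electronic energy between the minima at the two ends of the path at B3LYP-D3(BJ)/def2-SVP in the gas phase.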